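On the left of the reaction as drawn, `CO[B:5](OC)[CH2:1]/[CH:8]=[CH:3]\C.[CH2:7]=[O:4]>>CO[B:5](OC)[O:4][CH2:7][C@@H:3](C)[CH:8]=[CH2:1]`, the boron atom B5 carries two methoxy groups and the methylene carbon C1, and a methyl group sits on C3, at the other end of the double bond from C1. The step drawn here, read from left to right, is an allylboration of an aldehyde.

The boron compound `CO[B:5](OC)[CH2:1]/[CH:8]=[CH:3]\C` has a three-carbon chain on boron: C1 is joined to C8, C8 is double-bonded to C3, and C3 carries a hydrogen and the methyl group. C8 carries one hydrogen and nothing beyond its two chain neighbours. As drawn, the methyl group and C1 stand on the same side of that double bond. The partner `[CH2:7]=[O:4]` is formaldehyde: carbon C7 bears two hydrogens and is double-bonded to oxygen O4, and neither atom has any other substituent.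

Reading across the arrow, two bonds form, one breaks and three change order, all in the same step. C3-C7 forms, a new carbon-carbon bond between the methyl-bearing alkene carbon and the formaldehyde carbon. B5-O4 forms, a new boron-oxygen bond. C1-B5 breaks, and boron leaves the carbon chain. C8-C1 rises to a double bond, C3-C8 drops to a single bond, and O4-C7 drops to a single bond. At the saddle point the reacting atoms C1, C8, C3, C7, O4 and B5 form a ring of six atoms, in a chair shape.

In the product `CO[B:5](OC)[O:4][CH2:7][C@@H:3](C)[CH:8]=[CH2:1]`, boron is bonded to three oxygens: its two methoxy groups and O4. C3 is now a stereocentre, bearing a hydrogen, the methyl group, C7 and a vinyl group that ends in the methylene carbon C1.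

Counted from the complex of the two partners: electronic energies, gas phase, geometries from B3LYP-D3(BJ)/def2-SVP throughout. The two molecules first bind to a complex that lies 9.0 kcal/mol below them at B3LYP-D3(BJ)/def2-SVP; the saddle point lies above that complex and 2.6 kcal/mol below the separated molecules: hence the barriers here count from the complex. One caution: in a basis of this size each partner borrows the other's basis functions once the two are close, which lowers the complex and the transition state by a few kcal/mol against the separated molecules (basis-set superposition). This step's barrier is 6.4 kcal/mol at B3LYP-D3(BJ)/def2-SVP and 8.4 kcal/mol at ωB97M-V/def2-TZVP: it moves by +2.0 kcal/mol. That move has a median of +3.5 kcal/mol in its class (112 steps computed alike) and runs from +2.6 kcal/mol to +4.8 kcal/mol in eight of ten: this step lies under the lower end of that span. A next step of this class computed alike: its barrier at B3LYP-D3(BJ)/def2-SVP plus the class's median, give or take 1.3 kcal/mol, is what to expect at ωB97M-V/def2-TZVP: it held in eight of ten or more of these steps. For this step the sum did not come within the allowance: 9.9 kcal/mol, 1.5 kcal/mol from its barrier at ωB97M-V/def2-TZVP; taken as it is, the barrier at B3LYP-D3(BJ)/def2-SVP misses that at ωB97M-V/def2-TZVP by 2.0 kcal/mol; this step is itself among the 112 steps counted.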